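`O[CH2:2][CH2:6][NH:4][CH:5]=[CH2:3]`

The reactant carries a hydroxyl group on C2, and C2 is bonded to C6, a methylene carbon attached to the secondary nitrogen N4. N4 bears one hydrogen and a vinyl group made up of C5 and its terminal methylene carbon C3. The step is drawn as `O[CH2:2][CH2:6][NH:4][CH:5]=[CH2:3]>>O[CH2:2][CH2:3]/[CH:5]=[NH+:4]\[CH2-:6]`. Throughout, the bond orders are of Wiberg's kind, in the IAO basis and the charges are IAO charges. C2 leaves C6 and ends up on C3: C2-C3 forms, C2-C6 breaks, and C5-C3 drops to a single bond. The hydroxyl group stays on C2 on both sides of the drawing. In the product N4 carries a formal positive charge and a double bond to C5, and C6 carries a formal negative charge.

From these structures a forecaster would look first to the charges of the product. The forecaster reasoned that the zwitterion drawn here was much less stable than the neutral reactant, so the transition state should resemble the product in geometry. It reasoned that a saturated alkyl group had no orbital to bridge C6 and C3 comfortably. The forecaster expected the nitrogen lone pair to help only once C2-C6 was largely gone. C2-C6 should therefore be substantially broken at the transition state, with C2-C3 only partly formed. The forecaster expected one transition state and no intermediate on the way. A poor migrating group, an unfavourable shift and a product of this kind would all add to the barrier.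

Now the calculation. Unless something else is named, an energy here is an electronic energy at B3LYP-D3(BJ)/def2-SVP in the gas phase, and a barrier is counted from the minimum at the reactant end of the path. The atom to watch is C2, with its two partners C6 and C3: 1% into the stretch of the path in which the bonds change, the electronic energy at B3LYP-D3(BJ)/def2-SVP in the gas phase stands at 19.9 kcal/mol above the minimum at the reactant end of the path; C2-C3 is 2.74 Å long (bond order 0.02), C2-C6 is 1.77 Å long (0.90). Where does the transition state lie? The transition state lies at 61% of the stretch of the path in which the bonds change. For the climb to that saddle point, the calculation gives a barrier in electronic energy above the minimum at the reactant end of the path at B3LYP-D3(BJ)/def2-SVP in the gas phase that comes to 75.2 kcal/mol. Beside it stands a barrier in electronic energy above the minimum at the reactant end of the path at ωB97M-V/def2-TZVP//B3LYP-D3(BJ)/def2-SVP in the gas phase that comes to 81.4 kcal/mol. The blind forecast of 65.0 kcal/mol for the barrier in electronic energy above the minimum at the reactant end of the path at B3LYP-D3(BJ)/def2-SVP in the gas phase lies 10.2 kcal/mol under the calculated value. Turning to the place of the saddle point on the path, the blind forecast that the transition state would be late does not hold: judged by how far the bond changes have come, the transition state is central. The shape of the whole path comes next: the forecast that the path would run in one stage holds: the path has a single stage. On the sequence of C2-C6 and C2-C3, the forecast that C2-C6 would change before C2-C3 along the path has the numbers leaning in its favour: they put C2-C6 ahead, though not by enough on every measure for a firm call.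

Beyond the saddle point, C2 again claims attention: 73% into the stretch of the path in which the bonds change, the electronic energy at B3LYP-D3(BJ)/def2-SVP in the gas phase stands at 71.0 kcal/mol above the minimum at the reactant end of the path; C2-C3 is 2.11 Å long (bond order 0.65), C2-C6 is 2.61 Å long (0.21). At 73% of that stretch the path is not yet at its end: the energy there lies 42.3 kcal/mol above the minimum at the product end of the path. For the whole step, the calculation finds a reaction energy in electronic energy between the minima at the two ends of the path at B3LYP-D3(BJ)/def2-SVP in the gas phase that comes to 28.7 kcal/mol.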